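In `O=[N+]([O-])c1ccc([C@H:6]2[CH:5]=[C:7](C(F)(F)F)[O:3]2)cc1>>O=[N+]([O-])c1ccc(/[CH:6]=[CH:5]/[C:7](C(F)(F)F)=[O:3])cc1` O3-C6 has to break, O3-C7 rises to a double bond, C5-C6 rises to a double bond and C7-C5 drops to a single bond; no bond forms between atoms that start out apart, and the ring opens. Now the left side of the drawing. The reactant is a neutral four-membered ring, one oxygen and three carbons, running O3, C6, C5, C7 and back to O3. C6 is the saturated ring carbon and a stereocentre. It bears one hydrogen and a benzene ring, and that benzene ring has a nitro group para to C6, drawn with a positive nitrogen and a negative oxygen. C5 bears one hydrogen and nothing else outside the ring. C7 is its alkene partner in the ring and bears the trifluoromethyl group. The product is an open-chain enone: O3 is now a ketone oxygen on C7, the new alkene is drawn in the (E) form, and C6 is no longer a stereocentre.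

54 reactions that we have computed ourselves make up a card (a summary in numbers, counted over reactions of one class) of this reaction's class: each is, as drawn, a four-electron ring opening of a 2H-oxete; all of them start from a 2H-oxete with a group at position 2, the saturated carbon, a 3-methyl or 4-methyl-2H-oxete with a group at position 2, a 2-methyl-2H-oxete with a group at position 3 or 4, or a 2H-oxete with a trifluoromethyl group at position 4 and a group at position 2; the card takes, of each reaction, the path that forms the new stereogenic double bond in the (E) form. Energies are electronic energies at ωB97M-V/def2-TZVP//B3LYP-D3(BJ)/def2-SVP in the gas phase; a barrier counts from the minimum at the reactant end of the path. 21.2 kcal/mol is the card's median barrier, and 15.2 kcal/mol to 27.5 kcal/mol holds eight of ten of its barriers. For a member left out, the estimate by the others' median lies 3.9 kcal/mol from its calculated barrier on the mean; it comes within two kcal/mol for 31% of the members. Without this reaction in the count the card's median, its estimate, is 21.1 kcal/mol. This reaction's barrier from the calculation itself is 21.6 kcal/mol. That lies inside the span of the card's middle eight tenths. At 0.5 kcal/mol too low, the estimate's miss is smaller than the card's mean error of 3.9 kcal/mol. At the saddle point, eight of ten of the card's reactions show O3-C6 at 1.96 Å to 2.01 Å; estimate 1.98 Å, calculation 1.98 Å.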